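Notes to self on the carbon shift in `NCC(N)(O)CC=O`. What the forecaster could see: the two drawn structures, the bonds that change, the level and the medium. What it could not see: any energy, any length, any bond order.

The labelled reaction is `N[CH2:3][C:6](N)(C[CH:5]=[O:4])[OH:2]>>N[CH2:3][CH:5](C[C:6](N)=[O:2])[OH:4]`. C3 is the methylene carbon that carries an amino group. In the reactant it is bonded to C6, which also carries an amino group and the hydroxyl group O2-H2. One methylene further along the chain sits the aldehyde, C5 with O4. In the product `N[CH2:3][CH:5]([OH:4])C[C:6](N)=[O:2]` C3 is attached to C5 and the former H2 sits on O4. Bond by bond: C3-C6 breaks, C5-C3 forms, O2-H2 breaks, O4-H2 forms. C6-O2 rises to a double bond, and C5-O4 drops to a single bond. The reacting atoms close a ring of six atoms at the transition state.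

Now the forecast. The forecaster reasoned that a carbon shift joined to a proton transfer should be costly in the gas phase. It reasoned that the amino group on C3 would do little to stabilise the carbanion-like character of the migrating carbon. From this it guessed its barrier. For the geometry, the forecaster expected C3-C6 to be stretched beyond a normal single bond. It expected H2 to be roughly shared between the two oxygens. On the position, the forecaster reasoned that an energy-releasing step would pull one way and that the skeletal reorganisation would pull the other way, so it guessed a central transition state.

Over to the calculation, geometry to begin with. The breaking carbon-carbon bond starts with C3-C6 at 1.55 Å at the reactant end of the path, and the saddle point has C3-C6 at 2.31 Å at the transition state. The forecast of 2.15 Å for C3-C6 was 0.16 Å too short. The other carbon contact is C5-C3 at 2.31 Å. For the proton, the optimised saddle point shows O2-H2 at 1.02 Å and O4-H2 at 1.60 Å. About that oxygen-hydrogen distance: the forecast of 1.25 Å for O4-H2 was 0.35 Å too short. The saddle point carries a single imaginary frequency of 495i cm-1, and in that mode C3-C6 makes up 42% of the stretching of the four forming and breaking bonds in the imaginary mode, while O2-H2 makes up 4% of the stretching of the four forming and breaking bonds in the imaginary mode.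

Energies next. Convention for these notes: what follows is electronic energy at ωB97M-V/def2-TZVP on geometries from B3LYP-D3(BJ)/def2-SVP in the gas phase wherever nothing else is named, with each barrier counted from the minimum at the reactant end of the path. The two ends of the path are separated by a reaction energy of -21.3 kcal/mol in electronic energy between the minima at the two ends of the path at ωB97M-V/def2-TZVP//B3LYP-D3(BJ)/def2-SVP in the gas phase. Across the three levels, the barrier in electronic energy above the minimum at the reactant end of the path in the gas phase, always with the saddle point and the minima on both sides as optimised at B3LYP-D3(BJ)/def2-SVP, comes to 47.0 kcal/mol at B3LYP-D3(BJ)/def2-SVP, 56.2 kcal/mol at M06-2X/def2-TZVP and 56.1 kcal/mol at ωB97M-V/def2-TZVP. The blind forecast of 48.0 kcal/mol for the barrier in electronic energy above the minimum at the reactant end of the path at ωB97M-V/def2-TZVP//B3LYP-D3(BJ)/def2-SVP in the gas phase was 8.1 kcal/mol too low.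

How far have the bonds come at the saddle point? A note on definitions: bond orders are Wiberg bond orders in the IAO basis and charges are IAO charges, at B3LYP-D3(BJ)/def2-SVP. By that measure C3-C6 has made 68% of its change in bond order at the transition state, and C5-C3 has made 31% of its change in bond order. For the proton, O2-H2 has made 18% of its change in bond order and O4-H2 has made 16% of its change in bond order. As for the sequence, along the path C3-C6 changes before O4-H2, and along the path O2-H2 and O4-H2 change together. Over all four, the four forming and breaking bonds have made 33% of their change in bond order on average at the transition state. Position of the saddle point: the blind forecast that the transition state would be central does not hold: this is an early transition state.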